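`C1(N[C@@H](C[C@@](C)(N1)[C:5](=O)[O-:1])C(=O)OC)=O.c1(F)ccc([CH2:6][Br:2])cc1`

Two bonds are your business here, O1-C6 and C6-Br2, and you can read them straight off the drawn reaction: `C1(N[C@@H](C[C@@](C)(N1)[C:5](=O)[O-:1])C(=O)OC)=O.c1(F)ccc([CH2:6][Br:2])cc1>>c1(ccc(F)cc1)[CH2:6][O:1][C:5]([C@@]1(NC(=O)N[C@@H](C1)C(OC)=O)C)=O.[Br-:2]`. O1-C6 forms and C6-Br2 breaks.

The step is a halide displacement at carbon by a carboxylate.

What sits on the reacting atoms? O1 is the negatively charged oxygen of the carboxylate, and its carbon, C5, is attached to a ring carbon that also bears a methyl group and a ring nitrogen. C5 keeps O1 on both sides of the arrow. The ring of the substrate has six atoms, two of them nitrogen, with a carbonyl carbon between those two and a methyl ester group on the carbon next to one of them. Now look at the other partner. C6 is a methylene carbon that carries Br2 and a benzene ring, and that ring has a fluorine para to C6.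

So what do you want to know? How long are the two bonds at the saddle point, and what is the barrier?

Take the bond that breaks. You have C6-Br2 of length 1.98 Å at the reactant end and C6-Br2 at 2.50 Å in the transition structure. Now the bond that forms: the calculation finds O1-C6 measuring 2.03 Å at the saddle point beside O1-C6 of length 1.47 Å at the path's end.

Before we go on, a word on the quantities: bond orders (Wiberg) and charges were computed with GFN2-xTB. The saddle point has an O1-C6 bond order of 0.29 in the transition structure and a C6-Br2 bond order of 0.49. And what about C5-O1, the bond next to the attacking oxygen? The same structure has a C5-O1 bond order of 1.38.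

Which partner gives electrons? The substrate has given up charge at the transition state, and the fluorobenzyl bromide has taken up charge at the transition state.

That leaves the energy, and for it you need the conventions: counting starts at the partners' complex, in gas-phase electronic energy, save where noted. The origin of the geometries and energies is a neural network potential, OrbMol v2. So how high is this step? The computation finds a 16.7 kcal/mol barrier. The path began from one initial conformer. The potential stands in for ωB97M-V in def2-TZVPD.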